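Question: for the shift that turns `[CH:1]#[C:9][CH2:2][C:4](=O)C#N` into `[CH2:2]=[C:9]=[CH:1][C:4](=O)C#N`, how high is the barrier, how long are the two changing bonds to C4 at the saddle point, and where on the path does that saddle point lie?

The forecaster could see the two drawn structures, the list of bonds that change, and the method and medium asked for; it saw no energy, no distance and no bond order. The structures themselves say this. C4 is the carbonyl carbon and carries the oxygen and the cyano group on both sides of the arrow. In the reactant C4 is bonded to the methylene carbon C2, which is bonded to C9, and C9 is triply bonded to the terminal carbon C1. In the product C4 is bonded to C1, and C1, C9 and C2 make up an allene with C2 as its methylene end. C4-C2 breaks and C4-C1 forms. The reacting atoms C4, C2, C9 and C1 make a ring of four atoms at the transition state.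

The forecaster reasoned that an acyl group should migrate with some ease, because its carbonyl pi system could bridge the gap during the transit. It reasoned that C4 would still have to bond to C2 and to C1 at once, across a C9 that should keep the two ends apart. The forecaster pictured a bridged arrangement with two long partial bonds and a bent alkyne. It thought that the cyano group and the lone pairs on oxygen could help but would leave the basic difficulty in place, so the barrier was expected to be high. The forecaster judged reactant and product to be close in energy, so the saddle point should sit near the midpoint of the path. It reasoned that C1 would be rehybridising, so the forming bond was expected to be a little shorter than the breaking one.

Now the calculation, starting with geometry. C4-C1 is the new bond, and the optimised saddle point has a C4-C1 distance of 2.03 Å at the transition state. The forecast of 2.10 Å for C4-C1 was 0.07 Å too long, which counts as a hit. The bond that is given up starts from a C4-C2 distance of 1.53 Å at the reactant end of the path, and the saddle point has a C4-C2 distance of 2.09 Å at the transition state. On this second distance, the forecast of 2.15 Å for C4-C2 was 0.06 Å too long, which counts as a hit.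

The next question is how far each bond has come. A convention is needed here: the bond orders are of Wiberg's kind, in the IAO basis and the charges are IAO charges, at B3LYP-D3(BJ)/def2-SVP. By this measure C4-C1 has covered 33% of the way to its product bond order at the transition state, and C4-C2 has covered 63% of the way to its product bond order. On average the two forming and breaking bonds stand at 48% of their change in bond order. As to the place of the saddle point on the path, the blind forecast that the transition state would be central holds: the saddle point is central.

The energy comes last, and it too has a convention: unless something else is named, an energy here is an electronic energy at ωB97M-V/def2-TZVP on geometries from B3LYP-D3(BJ)/def2-SVP in the gas phase, and a barrier is counted from the minimum at the reactant end of the path. The climb to the four-atom ring comes out as a 62.7 kcal/mol barrier in electronic energy above the minimum at the reactant end of the path at ωB97M-V/def2-TZVP//B3LYP-D3(BJ)/def2-SVP in the gas phase. The blind forecast of 45.0 kcal/mol for the barrier in electronic energy above the minimum at the reactant end of the path at ωB97M-V/def2-TZVP//B3LYP-D3(BJ)/def2-SVP in the gas phase was 17.7 kcal/mol too low.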